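What happens to this ring when its sulfur leaves, and how high is the climb?

Good question; start with the drawing itself: `CC(=O)O[C:1]1=[CH:9][CH2:6][S:3](=O)(=O)[C@@H:4]1C>>CC(=O)O/[C:1]([CH:9]=[CH2:6])=[CH:4]\C.O=[S:3]=O`. The left side shows a five-membered ring of four carbons and one sulfur. An acetoxy group sits on C1, and C1 is joined by a double bond to C9. C4 stands on the other side of C1, carries a methyl group and one hydrogen, and is bonded to S3. C6 is a methylene group between C9 and S3. S3 bears two oxygens. The right side shows two molecules: sulfur dioxide, holding S3 and both oxygens, and an open chain running C6, C9, C1, C4. The acetoxy group stays on C1 and the methyl group stays on C4.

Now read the bond changes from the two sides. C6-S3 and C4-S3 break. C6-C9 rises to a double bond, C1-C4 rises to a double bond, and C9-C1 drops to a single bond. Keep those five bonds in mind, since everything else in the molecule is a bystander in the drawing.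

As drawn, from left to right, this step is a cheletropic loss of sulfur dioxide from a 3-sulfolene to a diene.

What might one guess from the drawing alone? Here is the line of thought of a forecaster who saw only the structures. The forecaster reasoned that the sulfur should lift away from C4 and C6 through a single transition state with no intermediate. The path should therefore run in one stage. The two breaking bonds would differ, according to the forecaster. Partial positive or radical character should sit better on the methyl-bearing C4 than on the methylene C6. The forecaster supposed, probably mistakenly, that the acetoxy group on C1 should also help at the neighbouring position once the diene begins to form; breaking C4-S3 leaves that group on the middle carbon of an allyl unit, where it does little to stabilise a positive charge or radical. The forecaster concluded that C4-S3 would change before C6-S3. The forecaster judged the step to be roughly thermoneutral in electronic energy, and it reasoned that the transition state should be central. The forecaster reasoned that the barrier should reflect two carbon-sulfur bonds weakening together, and that the methyl and acetoxy groups should lower it somewhat.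

Now leave the drawing and follow the molecule along its path. Energies are given in electronic energy at B3LYP-D3(BJ)/def2-SVP in the gas phase, unless something else is named, and a barrier is counted from the minimum at the reactant end of the path. Charges are IAO charges and bond orders are Wiberg bond orders in the IAO basis. At each point we look at the same things: the height of the energy, the distance from S3 to C6 and to C4, and what remains of those two bonds. Take a point on the climb.

25% into the stretch of the path in which the bonds change, the electronic energy at B3LYP-D3(BJ)/def2-SVP in the gas phase stands at 13.6 kcal/mol above the minimum at the reactant end of the path; C6-S3 is 2.11 Å long (bond order 0.55), C4-S3 is 2.02 Å long (0.59).

Where does the transition state lie? The transition state lies at 45% of the stretch of the path in which the bonds change. Judging its place along the path, the blind forecast that the transition state would be central holds: judged by how far the bond changes have come, the transition state is central. How high is it? The climb comes out as an 18.9 kcal/mol barrier in electronic energy above the minimum at the reactant end of the path at B3LYP-D3(BJ)/def2-SVP in the gas phase. Beside it stands a 32.4 kcal/mol barrier in electronic energy above the minimum at the reactant end of the path at ωB97M-V/def2-TZVP//B3LYP-D3(BJ)/def2-SVP in the gas phase. The blind forecast of 33.0 kcal/mol for the barrier in electronic energy above the minimum at the reactant end of the path at B3LYP-D3(BJ)/def2-SVP in the gas phase lies 14.1 kcal/mol over the calculated value.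

Next comes the shape of the profile as a whole: the blind forecast that the path would run in one stage holds: the path runs in one stage.

Do the two carbon-sulfur bonds change together or one after the other? To answer that, take the place on the path where each has gone through the middle of its change. C6-S3 reaches half of its change at 40% of the stretch of the path in which the bonds change, and C4-S3 reaches half of its change at 47% of that stretch. The blind forecast that C4-S3 would change before C6-S3 along the path has the numbers leaning against it: they put C6-S3 ahead, though not by enough on every measure for a firm call.

Now go on past the saddle point and look at the same two distances and bond orders once more, with the sulfur dioxide unit leaving the carbon chain.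

97% into the stretch of the path in which the bonds change, the electronic energy at B3LYP-D3(BJ)/def2-SVP in the gas phase stands at 6.6 kcal/mol above the minimum at the reactant end of the path; C6-S3 is 3.05 Å long (bond order 0.03), C4-S3 is 2.69 Å long (0.09). The point at 97% of that stretch is not the path's end: its energy stands 5.3 kcal/mol above the minimum at the product end of the path. The calculation gives a 1.3 kcal/mol reaction energy in electronic energy between the minima at the two ends of the path at B3LYP-D3(BJ)/def2-SVP in the gas phase. With the geometries unchanged, a better level, ωB97M-V/def2-TZVP, gives this step a reaction energy of +13.8 kcal/mol.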